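`C[Si](C)(C)[C@H:1]1[CH:8]=[C:9](C(F)(F)F)[O:7]1>>C[Si](C)(C)/[CH:1]=[CH:8]/[C:9](C(F)(F)F)=[O:7]`

`CC(=O)c1ccc([C@H:1]2[CH:8]=[C:9](C(F)(F)F)[O:7]2)cc1>>CC(=O)c1ccc(/[CH:1]=[CH:8]/[C:9](C(F)(F)F)=[O:7])cc1`

Each of the two reactions drawn here, read from left to right, is a four-electron ring opening of a 2H-oxete.

The single change between the two structures is the group on C1: a trimethylsilyl group in the trimethylsilyl member, a 4-acetylphenyl group in the 4-acetylphenyl member. In the trimethylsilyl member, C1 is bonded to a silicon atom that carries three methyl groups; in the 4-acetylphenyl member, C1 is bonded to a carbon of a benzene ring whose acetyl group stands para to that position. Each reactant contains a four-membered ring of three carbons and one oxygen, with one carbon-carbon double bond in the ring. The ring atoms run C1, C8, C9, O7 and back to C1. C1 also bears a hydrogen and is a stereocentre; C8 bears a hydrogen; C9 bears a trifluoromethyl group and is doubly bonded to C8. In both members one bond breaks, O7-C1, and the ring opens. O7-C9 rises to a double bond, C8-C1 rises to a double bond, and C9-C8 drops to a single bond. The changed group is bonded directly to C1, one end of the breaking bond. Each product is an open-chain ketone: O7 is the carbonyl oxygen on C9, which carries the trifluoromethyl group and C8, and the double bond between C8 and C1 is trans, with the changed group on C1 and C9 on C8 on opposite sides.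

The two barriers have one kind of zero: the reactant at its lowest located minimum; at 1.0 kcal/mol or less a gap counts as too close to call; electronic energy and the gas phase hold for every barrier here; the geometries come from B3LYP-D3(BJ)/def2-SVP for both levels. For the trimethylsilyl member the barrier at B3LYP/def2-SVP is 25.4 kcal/mol, for the 4-acetylphenyl member it is 16.4 kcal/mol, a gap of 9.0 kcal/mol with the 4-acetylphenyl member as the lower. At B3LYP-D3(BJ)/def2-SVP the calculation gives 25.5 kcal/mol for the trimethylsilyl member and 16.3 kcal/mol for the 4-acetylphenyl member; the 4-acetylphenyl member's is the lower by 9.2 kcal/mol. The trimethylsilyl member's barrier moves by +0.1 kcal/mol from B3LYP/def2-SVP to B3LYP-D3(BJ)/def2-SVP, the 4-acetylphenyl member's by -0.1 kcal/mol; taken as the 4-acetylphenyl member's barrier less the trimethylsilyl member's, the gap is -9.0 kcal/mol at B3LYP/def2-SVP and -9.2 kcal/mol at B3LYP-D3(BJ)/def2-SVP, a move of 0.2 kcal/mol. Taking the counted pairs of the class together, 368 pairs of 264 reactions, the median size of a barrier's move is 0.5 kcal/mol, that of a gap's move 0.2 kcal/mol; 0.4 kcal/mol or less holds for eight of ten gaps; where the gap is called at B3LYP/def2-SVP, in 294 pairs, the order holds at B3LYP-D3(BJ)/def2-SVP in 290, turns in none and is too close to call in 4; this pair is one of those counted. As for a further pair of this class, carry the gap over from B3LYP/def2-SVP to B3LYP-D3(BJ)/def2-SVP unchanged and allow 0.4 kcal/mol, which covers eight cases of ten; against a gap's 0.2 kcal/mol, a barrier's own median move is 0.5 kcal/mol: twice as much or more; the 0.4 kcal/mol comes from the spread of the gaps' moves and holds nothing of the error of either level. Here the gap moves by 0.2 kcal/mol and so lies within the 0.4 kcal/mol that eight of ten keep; the order of the two holds, with the 4-acetylphenyl member the lower at B3LYP/def2-SVP as at B3LYP-D3(BJ)/def2-SVP.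

How often such an estimate holds was counted on some computed cases of the class; for further cases it may hold less often.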